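`O=[C:5]([C:3]1([N:4]([C@@H](c2ccccc2)C)C(c2cnccc2)=O)[CH2:6][CH2:2][CH2:7][CH2:8][CH2:1]1)NCC=C`

The molecule holds a cyclohexane ring, a pyridine ring and a benzene ring, each standing apart and joined to the others through chains of atoms. Ring atom C3 carries both links: C3-C5 leads to an amide whose nitrogen bears an allyl group, and C3-N4 leads to a tertiary amide nitrogen. N4 bears a carbonyl group attached to the pyridine ring, and also a stereogenic carbon bearing a methyl group and the benzene ring. The structure is `O=[C:5]([C:3]1([N:4]([C@@H](c2ccccc2)C)C(c2cnccc2)=O)[CH2:6][CH2:2][CH2:7][CH2:8][CH2:1]1)NCC=C`. The moving part is the cyclohexane ring, C3-C1-C8-C7-C2-C6, and the groups on C3 travel with it. What happens here is a cyclohexane ring passing out of its chair. The chair is the one in which C5 on C3 is axial and N4 on C3 is equatorial. The path starts from this chair, which need not be the lower one. The geometries and energies stem from OrbMol v2, which is a neural network potential. The ring sets out as a chair and finishes as a twist-boat.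

The forecaster began from the picture of plain cyclohexane, with a crest and a twist-boat at familiar heights above the chair, and asked how the packed centre C3 shifted them. It judged the starting chair already strained: the amide carbon C5 pressed against the axial hydrogens on C2 and C8, while the heavily loaded N4 geared against the hydrogens on C1 and C6. Leaving the chair removed the contacts on C5 and let both groups splay, so the forecaster placed the twist-boat a little below the parent value. The flat amide was free to rotate and help, and a weak contact from the amide hydrogen to the pyridine carbonyl or to N4 seemed likely to survive in both forms. The crest, however, demanded eclipsing around bonds near C3, where the groups resisted torsional compression, and this offset the relief from the strained start. The barrier was therefore judged to stay near the parent value, perhaps slightly below it.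

Energies are gas-phase electronic energy, measured from the starting form, unless said otherwise. The computation gives a barrier of 9.4 kcal/mol in electronic energy. The barrier rests on a single initial conformer. The same crossing costs a barrier of 9.5 kcal/mol in free energy at 298 K, low modes treated after Grimme. The guess of 10.0 kcal/mol for the barrier in electronic energy turned out 0.6 kcal/mol too high. The second minimum sits 6.2 kcal/mol above the first in electronic energy. In free energy at 298 K, the end minus the start is 6.2 kcal/mol. The guess of 4.5 kcal/mol for the end minus the start in electronic energy proved 1.7 kcal/mol too low. The profile also has a return barrier of 3.2 kcal/mol in electronic energy. The potential aims to copy ωB97M-V/def2-TZVPD. The total pucker of the ring reads 0.60 Å in the transition structure, against 0.57 Å in the chair and 0.77 Å in the twist-boat. Other ways out of this chair, and the other chair, were not computed.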